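`[BH3-:3][NH3+:8].C[C:9](C)=[N:7]c1cccc(F)c1>>[BH2:3][NH2:8].C[CH:9](C)[NH:7]c1cccc(F)c1`

`[BH3-:3][NH3+:8].C[C:9](C)=[N:7]CC#N>>[BH2:3][NH2:8].C[CH:9](C)[NH:7]CC#N`

Taken from left to right as drawn, each of the two reactions is a transfer of two hydrogens from an amine borane to an imine.

Both reactions share one partner on the left-hand side, the amine borane, in which B3 carries H3 and N8 carries H8, with a negative formal charge on B3 and a positive one on N8. The second molecule on the left-hand side is an imine: in the 3-fluorophenyl member and in the cyanomethyl member alike, C9 carries two methyl groups and is double-bonded to N7. The right-hand side of each reaction holds two neutral molecules: the boron-nitrogen compound with two hydrogens on B3 and two on N8, and a secondary amine. Two bonds are new on the right-hand side, H8-N7 and H3-C9, and two are gone, H8-N8 and B3-H3. C9-N7 drops to a single bond. The formal charges on B3 and N8 are gone as well. The one group that is changed is the substituent on N7. In the 3-fluorophenyl member, N7 bears a benzene ring through a ring carbon, with fluorine meta to that carbon; in the cyanomethyl member, N7 bears a methylene carbon, which carries the cyano group. This group stands on N7 on the left-hand and on the right-hand side, and N7 is one of the atoms whose bonds change.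

For both members the reaction energy is taken between the separate, relaxed molecules of the two sides, right-hand side less left-hand side; a difference of 1.0 kcal/mol or less is too close to call; above that, the lower reaction energy is the more negative or less positive one; at neither level is a structure relaxed again: reactants and products stand as optimised at B3LYP-D3(BJ)/def2-SVP; only the level changes; the reaction energies stay electronic and in the gas phase. The reaction energies at B3LYP/def2-SVP are -29.3 kcal/mol (the 3-fluorophenyl member) and -28.4 kcal/mol (the cyanomethyl member): a difference of 0.9 kcal/mol, too close to call. At B3LYP-D3(BJ)/def2-SVP, -29.6 kcal/mol is computed as the reaction energy of the 3-fluorophenyl member, -28.5 kcal/mol as that of the cyanomethyl member: the 3-fluorophenyl member is lower in reaction energy by 1.1 kcal/mol. The difference, the cyanomethyl member's reaction energy less the 3-fluorophenyl member's, is itself a reaction energy: that of a formal exchange, the cyanomethyl member's reaction run forwards and the 3-fluorophenyl member's run backwards. On going from B3LYP/def2-SVP to B3LYP-D3(BJ)/def2-SVP the reaction energy of the 3-fluorophenyl member shifts by -0.3 kcal/mol, the one of the cyanomethyl member by -0.1 kcal/mol; that takes the difference from +0.9 kcal/mol to +1.1 kcal/mol: a change of 0.2 kcal/mol. For this class the count runs over 151 pairs, which draw on 125 reactions: one reaction energy shifts by 0.3 kcal/mol and a pair's difference by 0.2 kcal/mol (median sizes); in eight pairs out of ten the difference changes by 0.7 kcal/mol at most; 97 pairs can be ranked at B3LYP/def2-SVP, and at B3LYP-D3(BJ)/def2-SVP the ranking is unchanged in 89, reversed in none and lost, as too close, in 8; this pair is one of the pairs counted for the class. If a pair is a new one of this class, estimate the difference at B3LYP-D3(BJ)/def2-SVP by the one at B3LYP/def2-SVP; eight times out of ten the two lie within 0.7 kcal/mol; in 89 of the 97 ranked pairs the lower member stays the same; a difference changes by 0.2 kcal/mol in the median, a reaction energy on its own shifts by 0.3 kcal/mol: more, though not twice as much; agreement between the two settings is counted; the accuracy of either level is a separate matter. For this pair the rule is off by 0.2 kcal/mol, a miss within the 0.7 kcal/mol that covers eight pairs in ten; and a ranking is possible at B3LYP-D3(BJ)/def2-SVP (the 3-fluorophenyl member lower) but not at B3LYP/def2-SVP.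

How often such an estimate holds was counted on some computed cases of the class; for further cases it may hold less often.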